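We begin with the bonds that have to change in `Fc1cccc([C:1]#[CH:5])c1.C1CO[BH:2]O1>>Fc1cccc([C:1](=[CH2:5])[B:2]2OCCO2)c1`. Reading the labels, C1-B2 forms, C5-H2 forms and B2-H2 breaks. H2 starts on boron and ends on the terminal carbon C5, while B2 ends on C1, the carbon that carries the fluorophenyl ring. Boron keeps its two ring oxygens and trades its hydrogen for a carbon. C1-C5 is drawn triple on the left and double on the right, and C5 bears one hydrogen on the left and two on the right. The step drawn here, read from left to right, is a hydroboration of an alkyne by a free monomeric borane, boron and hydrogen adding to one side over four centres.

Let us write our questions on the board. How high is the saddle point that joins the two sides? From which starting point do we count it? What happens to that number when we keep the structures and change the level of theory, and what happens when a continuum surrounds the molecules?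

Before any number goes up, we fix our terms: here the level is ωB97M-V/def2-TZVP//B3LYP-D3(BJ)/def2-SVP in the gas phase, energies are told in electronic energy and a barrier is measured from the separated molecules, save where something else is named. Our first zero is the pair of separated molecules. The calculation assigns the saddle point a barrier of 34.2 kcal/mol in electronic energy above the separated molecules at ωB97M-V/def2-TZVP//B3LYP-D3(BJ)/def2-SVP in the gas phase.

The path offers a second zero. At its reactant end lies a minimum, the complex of the two partners. The same saddle point carries a barrier of 39.5 kcal/mol in electronic energy above the complex of the two partners at ωB97M-V/def2-TZVP//B3LYP-D3(BJ)/def2-SVP in the gas phase. How far apart do the two zeros lie on the structures' own level? Counted from the complex of the two partners the barrier in electronic energy at B3LYP-D3(BJ)/def2-SVP in the gas phase is 7.4 kcal/mol higher than counted from the separated molecules. The depth of the complex is no sharp number here: in a double-zeta basis close partners borrow each other's basis functions, and that lowers both the complex and the transition state by a few kcal/mol against the separated molecules.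

Now we hold the structures still and change the level of theory. Setting the levels side by side, one set of structures, the saddle point and the minima on both sides as optimised at B3LYP-D3(BJ)/def2-SVP, gives a barrier in electronic energy above the separated molecules in the gas phase of 30.8 kcal/mol at B3LYP-D3(BJ)/def2-SVP, 33.2 kcal/mol at B3LYP-D3(BJ)/6-31G(d), 36.9 kcal/mol at B3LYP-D3(BJ)/def2-TZVP, 32.1 kcal/mol at M06-2X/6-31G(d) and 34.2 kcal/mol at ωB97M-V/def2-TZVP. We read each shift against the level that made the geometries. Against that reference, from B3LYP-D3(BJ)/def2-SVP to B3LYP-D3(BJ)/6-31G(d)//B3LYP-D3(BJ)/def2-SVP the barrier, counted from the separated molecules, rises by 2.4 kcal/mol; both barriers are in electronic energy in the gas phase. Alongside it, from B3LYP-D3(BJ)/def2-SVP to B3LYP-D3(BJ)/def2-TZVP//B3LYP-D3(BJ)/def2-SVP the barrier, counted from the separated molecules, rises by 6.1 kcal/mol; both barriers are in electronic energy in the gas phase, and from B3LYP-D3(BJ)/def2-SVP to M06-2X/6-31G(d)//B3LYP-D3(BJ)/def2-SVP the barrier, counted from the separated molecules, rises by 1.3 kcal/mol; both barriers are in electronic energy in the gas phase.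

Last we look at the barrier again. Going from the gas phase to a conductor-like polarizable continuum model of acetonitrile at B3LYP-D3(BJ)/def2-SVP, in electronic energy, moves the barrier, counted from the separated molecules, by 0.2 kcal/mol: the two values count as about the same, and going from the gas phase to the SMD (solvation model based on density) continuum model of acetonitrile at B3LYP-D3(BJ)/def2-SVP, in electronic energy, moves the barrier, counted from the separated molecules, by 0.4 kcal/mol: the two values count as about the same. Now the other solvent: going from the gas phase to a conductor-like polarizable continuum model of toluene at B3LYP-D3(BJ)/def2-SVP, in electronic energy, moves the barrier, counted from the separated molecules, by 0.1 kcal/mol: the two values count as about the same, and going from the gas phase to the SMD (solvation model based on density) continuum model of toluene at B3LYP-D3(BJ)/def2-SVP, in electronic energy, moves the barrier, counted from the separated molecules, by 0.3 kcal/mol: the two values count as about the same.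

Where does the step lead once the saddle point is passed? The path shows a -43.8 kcal/mol reaction energy in electronic energy between the minima at the two ends of the path at B3LYP-D3(BJ)/def2-SVP in the gas phase. The step ends with a -42.9 kcal/mol reaction energy in electronic energy between the minima at the two ends of the path at ωB97M-V/def2-TZVP//B3LYP-D3(BJ)/def2-SVP in the gas phase.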